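Look first at the groups on the reacting atoms, because you can read a lot from the drawings alone. Here is one member: `O=[C:1]=[C:2](F)F.C[Si](C)(C)C[C:7]#[C:3]C(F)(F)F>>C[Si](C)(C)C[C:7]1=[C:3](C(F)(F)F)[C:2](F)(F)[C:1]1=O`. Here is the other: `O=[C:1]=[C:2](F)F.C[Si](C)(C)[C:7]#[C:3]C(F)(F)F>>C[Si](C)(C)[C:7]1=[C:3](C(F)(F)F)[C:2](F)(F)[C:1]1=O`. In both, C1 carries the oxygen and C2 carries two fluorines. C3 bears the trifluoromethyl group, and C7 stands across the triple bond from it. Two bonds form, C2-C3 and C1-C7. Each product has a ring of four carbons.

So what has been changed? One group, the one on C7. The (trimethylsilyl)methyl member puts a methylene between silicon and C7, while the trimethylsilyl member has silicon directly on C7. That places the change on an atom that gains a bond.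

What does this swap do to the barrier? How do the two new bonds stand at each transition state? What charge sits on C7 and C3? Take them in turn.

Unless the sentence names something else, read every energy as electronic energy at ωB97M-V/def2-TZVP on geometries from B3LYP-D3(BJ)/def2-SVP in the gas phase and every barrier as measured from the complex of the two partners. In the calculation, going from the (trimethylsilyl)methyl member to the trimethylsilyl member lowers the barrier in electronic energy above the complex of the two partners at ωB97M-V/def2-TZVP//B3LYP-D3(BJ)/def2-SVP in the gas phase by 1.8 kcal/mol, from 14.7 kcal/mol to 12.9 kcal/mol.

Now look at the transition states. Bond orders are Wiberg bond orders in the IAO basis and charges are IAO charges, at B3LYP-D3(BJ)/def2-SVP. Start with C1-C7, the bond made at the atom carrying the group. How does it stand against C2-C3? C1-C7 is further along than C2-C3 at the transition state of the (trimethylsilyl)methyl member, and at the transition state of the trimethylsilyl member, C1-C7 is further along than C2-C3. Where on the path do these saddle points lie? The transition state is early in both members. Set the two members side by side: the two members are about the same in the share of its change in bond order that C2-C3 has made, the share of its change in bond order that C1-C7 has made, the charge on C2 and the charge on C1, all at the transition state.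

What about C7 itself? The charge on C7 at the transition state of the (trimethylsilyl)methyl member, 0.07 e, is more positive than that at the transition state of the trimethylsilyl member, -0.23 e. Then turn to C3, the atom with the trifluoromethyl group. The charge on C3 at the transition state of the trimethylsilyl member, -0.02 e, is more positive than that at the transition state of the (trimethylsilyl)methyl member, -0.06 e.

Where does the step end? As computed, the reaction energy in electronic energy between the minima at the two ends of the path at ωB97M-V/def2-TZVP//B3LYP-D3(BJ)/def2-SVP in the gas phase for the trimethylsilyl member, -63.2 kcal/mol, is higher than that for the (trimethylsilyl)methyl member, -70.9 kcal/mol.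

One further pair of computed barriers is worth a look. The calculation gives a barrier for the (trimethylsilyl)methyl member of 11.6 kcal/mol in electronic energy above the complex of the two partners at B3LYP-D3(BJ)/def2-SVP in the gas phase. Beside it stands a barrier for the trimethylsilyl member of 10.5 kcal/mol in electronic energy above the complex of the two partners at B3LYP-D3(BJ)/def2-SVP in the gas phase.

Does the charge on C3 go along with the barrier in this pair?

In this pair the lower barrier in electronic energy above the complex of the two partners at ωB97M-V/def2-TZVP//B3LYP-D3(BJ)/def2-SVP in the gas phase goes with the less negative charge on C3 at the transition state.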